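`C[C:5]1=[C:1](C(F)(F)F)[CH2:4]C[CH2:6]1`

A methyl group sits on C5 and a trifluoromethyl group on C1, the two ends of the ring double bond in the reactant of `C[C:5]1=[C:1](C(F)(F)F)[CH2:4]C[CH2:6]1>>C[C:5]1=[CH:6]C[CH:4]=[C:1]1C(F)(F)F.[H][H]`. As drawn, from left to right, this step is a loss of dihydrogen from a five-membered ring (a 1,4-elimination across the ring). The reacting atoms of the reactant are C4 and C6, both methylene carbons, with C4 bonded to C1 and C6 bonded to C5. A further methylene carbon, unlabelled, links C4 to C6 and completes the ring. The C4-H4 bond breaks and the C6-H6 bond breaks, and the two departing hydrogens are joined by the new H4-H6 bond. In the ring product `C[C:5]1=[CH:6]C[CH:4]=[C:1]1C(F)(F)F`, C4-C1 rises to a double bond, C5-C6 rises to a double bond, and C1-C5 drops to a single bond, while C4 and C6 each bear one hydrogen. Barriers from the reactant at its lowest located minimum, in electronic energy, in the gas phase, on geometries optimised at B3LYP-D3(BJ)/def2-SVP. 66.1 kcal/mol at M06-2X/def2-TZVP, 64.9 kcal/mol at ωB97M-V/def2-TZVP: this step's barrier moves by -1.2 kcal/mol between the two. The moves of 266 steps computed alike in its class have the median -1.1 kcal/mol; between -1.7 kcal/mol and -0.9 kcal/mol fall eight of ten moves: this step lies inside that span. On a next step computed alike the M06-2X/def2-TZVP barrier and the class's median together estimate the barrier that ωB97M-V/def2-TZVP would give, allowance 0.6 kcal/mol: it held in eight of ten or more of these steps. Taken as it is, this step's barrier at M06-2X/def2-TZVP misses the one at ωB97M-V/def2-TZVP by 1.2 kcal/mol; adding the median gives 65.0 kcal/mol and leaves 0.1 kcal/mol: within the allowance. This step is itself among the 266 steps counted.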